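`[CH:9]#[N+:7][O-:6].[CH2:2]=[S:8]>>[CH:9]1=[N:7][O:6][CH2:2][S:8]1` and `Cl[C:9]#[N+:7][O-:6].[CH2:2]=[S:8]>>Cl[C:9]1=[N:7][O:6][CH2:2][S:8]1`.

The two reactions shown share their class: either one, taken from left to right as drawn, is a 1,3-dipolar cycloaddition of a nitrile oxide to a thiocarbonyl group.

In both reactions, one molecule on the left-hand side is the same, `[CH2:2]=[S:8]`, with C2 doubly bonded to S8, and the right-hand side is a five-membered ring of C9, N7, O6, C2 and S8. The other left-hand molecule is the nitrile oxide, `[CH:9]#[N+:7][O-:6]` in the hydrogen member and `Cl[C:9]#[N+:7][O-:6]` in the chloro member: an open chain of C9, N7 and O6, with a positive formal charge on N7 and a negative one on O6. The right-hand side has two bonds that the left-hand side lacks, C9-S8 and O6-C2, and it carries no formal charges. S8-C2 drops to a single bond. C9-N7 is triple on the left-hand side and double in the ring. No link between two atoms is gone. The one group changed is a hydrogen atom in the hydrogen member and a chlorine atom in the chloro member. On each side it sits on C9, an atom whose bonds change.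

The four reaction energies are electronic energies, computed at B3LYP-D3(BJ)/def2-SVP; lower means more negative or less positive, and a lower member is named only where the two differ by more than 1.0 kcal/mol; the same structures, those optimised in the gas phase, are used in both media; one definition serves both members: right-hand side less left-hand side, taken between the separate, relaxed molecules of the two sides.

In the gas phase, -43.0 kcal/mol is computed as the reaction energy of the hydrogen member, -50.8 kcal/mol as that of the chloro member: the chloro member is lower in reaction energy by 7.8 kcal/mol.

The reaction energies in a conductor-like polarizable continuum model of toluene are -42.7 kcal/mol (the hydrogen member) and -50.5 kcal/mol (the chloro member): the chloro member is lower in reaction energy by 7.8 kcal/mol.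

On paper, the chloro member's reaction forwards and the hydrogen member's backwards add up to an exchange, whose energy is the chloro member's reaction energy less the hydrogen member's.

As the medium changes, the hydrogen member's reaction energy shifts by +0.3 kcal/mol, the chloro member's by +0.3 kcal/mol: the difference stays at -7.8 kcal/mol, the same to the tenth.

From 59 reactions of this class 83 pairs were formed and counted: 0.1 kcal/mol is the median size of a difference's change, 1.0 kcal/mol that of a reaction energy's shift; in eight pairs out of ten the change is 0.5 kcal/mol or less; for the 55 pairs that can be ranked in the gas phase, the ranking in the conductor-like model of toluene is the same in 53, reversed in none and too close to call in 2; this pair was itself counted.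

If the pair is a new one of this class, the difference in the gas phase serves as the estimate in the conductor-like model of toluene, to within 0.5 kcal/mol eight times out of ten; in 53 of the 55 ranked pairs the lower member stays the same; single reaction energies are shifted at least twice as much, 1.0 kcal/mol against 0.1 kcal/mol in the median; the accuracy of the continuum model is not what these counts test.

The rule holds exactly here: the difference is the same to the tenth at both settings; the chloro member stays the lower member, in the gas phase and in the conductor-like model of toluene.

How often such an estimate holds was counted on some computed cases of the class; for further cases it may hold less often.

On the same geometries the more reliable ωB97M-V/def2-TZVP gives gas-phase reaction energies of -49.9 kcal/mol for the hydrogen member and -59.0 kcal/mol for the chloro member.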